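I start with what is drawn. One partner is `[CH:5]#[N+:4][NH-:6]`, three heavy atoms in a row. C5 carries one hydrogen and sits at one end. N6 carries one hydrogen and the formal negative charge, and it sits at the other end. N4 in the middle has the formal positive charge. The other partner is `C[Si](C)(C)[C:7](C)=[CH2:3]`. C3 is a bare methylene end. C7 bears a methyl group and a trimethylsilyl group.

Now the fork. Both ways close a five-membered ring out of C5, N4, N6, C3 and C7. On the substituted carbon at nitrogen path, C5-C3 forms and N6-C7 forms, which gives `C[C@@:7]1([Si](C)(C)C)[CH2:3][CH:5]=[N:4][NH:6]1`. On the substituted carbon at carbon path, C5-C7 forms and N6-C3 forms, which gives `C[C@]1([Si](C)(C)C)C=NNC1`. The partners are the same, and the ends are swapped.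

What would one expect from the structures alone? The forecaster reasoned that C5 is the nucleophilic end of the three-atom partner and should seek the methylene carbon C3. It thought that the silyl group would push alkene density toward C3, so that C7 should be the site that accepts nitrogen, but that premise is probably mistaken, since a silyl group on an alkene is usually a weak π acceptor. The forecaster argued that C5 would reach C7 with difficulty next to the methyl and trimethylsilyl groups, while N6 with its single hydrogen should tolerate that position. It reasoned that the carbon-carbon bond would form ahead of the other, so that landing it on C3 should help the barrier. The forecaster expected that the substituted carbon at nitrogen path would have the lower barrier, by a clear margin.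

I need energies now, and their convention comes once: the level is ωB97M-V/def2-TZVP//B3LYP-D3(BJ)/def2-SVP in the gas phase and the energies are given in electronic energy, unless something else is named; a barrier is counted from the separated molecules. On the ordering, the blind forecast that the substituted carbon at nitrogen path would have the lower barrier holds: the barrier in electronic energy above the separated molecules at ωB97M-V/def2-TZVP//B3LYP-D3(BJ)/def2-SVP in the gas phase on the substituted carbon at carbon path, 7.7 kcal/mol, is higher than that on the substituted carbon at nitrogen path, 5.5 kcal/mol. For the size of the difference, the blind forecast of 4.0 kcal/mol for the gap by which the substituted carbon at nitrogen path would lie below the other, both barriers taken in electronic energy above the separated molecules at ωB97M-V/def2-TZVP//B3LYP-D3(BJ)/def2-SVP in the gas phase, came out 1.8 kcal/mol too large, which counts as a hit.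

I commit to the verdict as the calculation has it: the barrier in electronic energy above the separated molecules at ωB97M-V/def2-TZVP//B3LYP-D3(BJ)/def2-SVP in the gas phase of the substituted carbon at carbon path lies 2.2 kcal/mol above that of the substituted carbon at nitrogen path. Accordingly, the substituted carbon at nitrogen path is favoured over the substituted carbon at carbon path, of the paths computed.

Next I ask whether the products differ in energy. Here the reaction energy in electronic energy between the separate, relaxed molecules of the two sides at ωB97M-V/def2-TZVP//B3LYP-D3(BJ)/def2-SVP in the gas phase on the substituted carbon at nitrogen path, -66.9 kcal/mol, and that on the substituted carbon at carbon path, -66.8 kcal/mol, are about the same.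

Then the transition states. One definition before I go on: by bond order is meant the Wiberg bond order in the IAO basis, by charge the IAO charge, at B3LYP-D3(BJ)/def2-SVP. As to position, the transition state is early in both paths. How far have the new bonds come? On one side, C5-C3 has made 27% of its change in bond order at the transition state of the substituted carbon at nitrogen path, and N6-C7 has made 18% of its change in bond order. On the other side, C5-C7 has made 25% of its change in bond order at the transition state of the substituted carbon at carbon path, and N6-C3 has made 24% of its change in bond order. The computed bond orders say that at the transition state of the substituted carbon at carbon path, C5-C7 and N6-C3 are about equally far along.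

Now the charges on the two ends of the three-atom partner. At carbon, the charge on C5 at the transition state of the substituted carbon at nitrogen path, -0.13 e, and that at the transition state of the substituted carbon at carbon path, -0.15 e, are about the same. At nitrogen, the charge on N6 at the transition state of the substituted carbon at carbon path, -0.35 e, is more positive than that at the transition state of the substituted carbon at nitrogen path, -0.38 e.

One check remains, the energies at the level of the geometries themselves: the barrier in electronic energy above the separated molecules at B3LYP-D3(BJ)/def2-SVP in the gas phase on the substituted carbon at carbon path, 4.2 kcal/mol, is higher than that on the substituted carbon at nitrogen path, 1.3 kcal/mol.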